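A: The forecaster saw the structures, the bonds that change, the level, the medium and what was asked. It saw no number of the calculation. The reaction as drawn is `c1c(ccc(CN2c3ccccc3/C(=C/c3[nH:5][c:2](C)[cH:3][c:1]3C)C2=O)c1)[N+](=O)[O-].[CH3:7]>>c1ccc2/C(C(N(c2c1)Cc1ccc(cc1)[N+](=O)[O-])=O)=C/C1=[C:1]([C@@H:3]([CH3:7])[C:2]([NH:5]1)C)C`.

B: Read the left side for me. What sits on the ring?

A: The ring has five members, and N5 bears a hydrogen. C1 and C2 each carry a methyl group, and C3 carries a hydrogen between them. The fifth ring atom, next to N5 and C1, holds the side chain with its exocyclic double bond.

B: And the right side?

A: C3 bears the new methyl carbon C7 as well as its hydrogen, and C2 is drawn as the radical center. The change drawn is an addition of a small carbon radical to a ring carbon of a five-membered aromatic ring.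

B: Where did the forecaster look for the cost?

A: It thought the lost aromatic character of the ring would be the main electronic cost. The forecaster reasoned that the unpaired electron would land on C2. It judged that N5 and the methyl group on C2 would give that spin some help. It argued that the spin would miss the wider delocalization open to it at C1.

B: Anything working for the addition?

A: The forecaster thought the electron-rich ring would suit the nearly neutral radical reasonably well. It expected the two flanking methyl groups to add a small penalty.

B: How did it get from there to a free energy?

A: The forecaster reasoned that joining two species into one would cost translational and rotational entropy. It expected that cost to come on top of the electronic barrier.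

B: And the geometry?

A: The forecaster expected an early transition state for a mildly exothermic addition. It pictured C3 only slightly pyramidalized and the forming bond long.

B: Then to the calculation. What are its terms?

A: Counting starts at the separated molecules, in gas-phase free energy (Grimme's treatment of low modes, 298 K, 1 atm). Behind the energies and structures stands OrbMol v2 (a neural network potential).

B: How high is the step?

A: The climb comes out as a barrier of 23.1 kcal/mol. The blind forecast of 19.0 kcal/mol for the barrier ended up 4.1 kcal/mol too low. The path was followed from a single initial conformer.

B: And the overall balance?

A: The step comes with a reaction energy of -4.1 kcal/mol, between the separate, relaxed molecules of both sides.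

B: Now the ring bonds around C3. What do they measure?

A: On one side of C3, the calculation finds C2-C3 measuring 1.39 Å at the path's start, C2-C3 measuring 1.42 Å at the transition state and C2-C3 measuring 1.50 Å at the product end of the path. On the other side stand C3-C1 measuring 1.40 Å in the path's first minimum, C3-C1 measuring 1.43 Å in the transition state and C3-C1 measuring 1.50 Å at the path's end.

B: What about the bond from the radical carbon to the ring nitrogen?

A: There the optimised structures have C2-N5 of length 1.34 Å at the reactant end of the path, C2-N5 measuring 1.34 Å at the saddle and C2-N5 measuring 1.28 Å at the path's product end.

B: And the new bond itself?

A: It appears with a C3-C7 distance of 1.54 Å at the product end of the path and C3-C7 measuring 2.09 Å in the transition structure. The guess of 2.28 Å for C3-C7 lay 0.19 Å too long. The potential mimics ωB97M-V/def2-TZVPD. To agree with DFT on similar steps, the energy of the separated reactants was raised by four tenths of a kcal/mol. Not drawn is a hydrogen bond at all three points, from a hydrogen on nitrogen of the substrate to a carbonyl oxygen of the substrate.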